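`O=c1o[cH:7][cH:5][cH:8][cH:1]1.CO[CH:3]=[CH2:6]>>CO[C@H:3]1[C@@H:1]2C(=O)O[C@@H:7]([CH:5]=[CH:8]2)[CH2:6]1`

`O=c1o[cH:7][cH:5][cH:8][cH:1]1.Cc1ccc([CH:3]=[CH2:6])cc1>>Cc1ccc([C@H:3]2[C@@H:1]3C(=O)O[C@@H:7]([CH:5]=[CH:8]3)[CH2:6]2)cc1`

The two reactions drawn here belong to one class: read from left to right, each is a Diels-Alder reaction of a 2-pyrone with an alkene.

Both the methoxy member and the 4-methylphenyl member start from the same pyrone and join it to an alkene through the same positions. The pyrone is a six-membered ring of one oxygen and five carbons, one of them a carbonyl carbon. Its diene runs C1, C8, C5, C7: C1 is bonded to the carbonyl carbon and C7 to the ring oxygen. The alkene has a methylene end, C6, and a substituted end, C3. Two bonds form, C1-C3 and C7-C6, and no bond breaks. C3-C6 drops to a single bond, as do C1-C8 and C5-C7, while C8-C5 rises to a double bond.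

The one change between the members is the group on C3, an atom that receives a new bond. In the methoxy member this group is a methoxy group, attached to C3 through its oxygen. In the 4-methylphenyl member it is a benzene ring attached to C3 through one ring carbon, with a methyl group on the ring carbon opposite. Each product is a bicyclic lactone with C1 and C7 as bridgeheads. Three two-atom bridges link them: C8 and C5, joined by the double bond; C3 and C6, with C3 carrying the group; and the carbonyl carbon with the ring oxygen.

Which barrier is the lower is said only for gaps over 1.0 kcal/mol; the geometries come from the gas phase for both media; for either member a barrier is the height above the separated molecules; all barriers here are electronic energies from one level, B3LYP-D3(BJ)/def2-SVP. In the gas phase the calculation gives 15.6 kcal/mol for the methoxy member and 13.3 kcal/mol for the 4-methylphenyl member: the two lie 2.3 kcal/mol apart, and the 4-methylphenyl member has the lower barrier. In a conductor-like polarizable continuum model of acetonitrile the barrier is 14.2 kcal/mol for the methoxy member and 13.3 kcal/mol for the 4-methylphenyl member; at 0.9 kcal/mol apart the two are too close to call. The barriers move by -1.4 kcal/mol for the methoxy member and by 0.0 kcal/mol for the 4-methylphenyl member between the gas phase and the conductor-like model of acetonitrile: the gap (the 4-methylphenyl member's barrier less the methoxy member's) goes from -2.3 kcal/mol to -0.9 kcal/mol and so moves by 1.4 kcal/mol. Among 178 counted pairs that 125 reactions of the class form, a gap moves by 0.7 kcal/mol in the median where a barrier moves by 0.6 kcal/mol (sizes alone), and by 1.2 kcal/mol or less in eight pairs of ten; among the 128 pairs with a called gap in the gas phase the order is the same in the conductor-like model of acetonitrile for 111, the other way round for none and too close to call for 17; the count holds this pair too. Where a further pair of the class comes in, the estimate of the gap in the conductor-like model of acetonitrile is the gap in the gas phase, to within 1.2 kcal/mol in eight cases of ten; a barrier by itself moves by 0.6 kcal/mol in the median, no further than a gap (0.7 kcal/mol); what is counted is how the change of medium carries through a pair, not the error of the continuum model. Here the gap moves by 1.4 kcal/mol and so lies beyond the 1.2 kcal/mol that eight of ten keep; the 4-methylphenyl member has the lower barrier in the gas phase; in the conductor-like model of acetonitrile the two are too close to call.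

How often such an estimate holds was counted on some computed cases of the class; for further cases it may hold less often.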